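`C1O[C@H:4]1[C:9](=[O:1])[NH2:6]`

An epoxide carbon, C4, and a primary amide group joined to it through the carbonyl carbon C9 stand at the reacting centre of `C1O[C@H:4]1[C:9](=[O:1])[NH2:6]>>C1O[C@H:4]1[O+:1]=[C-:9][NH2:6]`. Sorted by what happens to the bonds, this step stands with steps that start from one molecule, from two public data sets, recomputed at one level, in which likewise a carbon-oxygen bond forms and a carbon-carbon bond breaks. The class takes in which changing bonds share an atom and leaves out all else in a structure; in size the members go up to 9 non-hydrogen atoms. The three-membered ring of the reactant is made of C4, a methylene carbon and the ring oxygen. Beyond the ring, C4 bears one hydrogen and the amide carbon C9. C9 holds the carbonyl oxygen O1 by a double bond and the amino nitrogen N6 by a single bond; N6 bears two hydrogens, and O1 has C9 as its sole partner. In the step, the C9-C4 bond breaks and the O1-C4 bond forms. These two bonds share C4, and their other ends, C9 and O1, are bonded to each other. At the saddle point C4, C9 and O1 form a three-membered ring, with N6 outside it. In the product the epoxide carbon C4 bears O1 in place of C9. O1 now links C4 to C9 and is drawn with a formal positive charge, while C9, drawn with a formal negative charge, has N6 as its one further substituent. Both barriers count from the minimum at the reactant end of the path, at B3LYP-D3(BJ)/def2-SVP, with geometries and harmonic frequencies of that level, as an ideal gas at 298.15 K and 1 atm; in this class one molecule passes through the saddle point. The Gibbs free energy of activation is the electronic barrier plus the changes in zero-point energy and thermal enthalpy, plus the entropy term, which is minus the temperature times the change in entropy. For this step the calculation gives 99.6 kcal/mol in electronic energy and 96.9 kcal/mol in free energy: its correction is -2.7 kcal/mol. Among 44 steps of this class the correction runs from -2.9 kcal/mol to -1.0 kcal/mol in four cases of five, with -2.0 kcal/mol as its median; the step told here lies inside that range. To estimate a further step of this class, take 2.0 kcal/mol off its electronic barrier and expect to be within 1.0 kcal/mol, as for at least four in five counted steps. Here: 97.6 kcal/mol with the median correction, 96.9 kcal/mol by the calculation: 0.7 kcal/mol apart, inside the margin.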